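`COC/[N:4]=[C:2](\C)[O:1][C:3](C)=O>>COC[N:4]([C:2](C)=[O:1])[C:3](C)=O`

`C[C:3](=O)[O:1]/[C:2](C)=[N:4]/c1cc(F)cc(F)c1>>C[C:3](=O)[N:4](c1cc(F)cc(F)c1)[C:2](C)=[O:1]`

As drawn, from left to right, either reaction is a Mumm rearrangement.

The single change between the two structures is the group on N4: the methoxymethyl member carries a methoxymethyl group there, the 3,5-difluorophenyl member a 3,5-difluorophenyl group. In the methoxymethyl member, a methylene carbon joins N4 and bears the methoxy oxygen. In the 3,5-difluorophenyl member, a carbon of a benzene ring joins N4, and fluorine stands on the two ring carbons meta to that attachment. The remainder of the reactant is the same in both members. C2 bears a methyl group, is double-bonded to N4 and singly bonded to O1. O1 in turn carries an acetyl group through its carbonyl carbon, C3. In both reactions this acetyl group passes from oxygen to nitrogen: the new bond N4-C3 forms and O1-C3 breaks. C2-O1 rises to a double bond and C2-N4 drops to a single bond. The varied group thus sits directly on N4, an atom that gains a bond, and its own bonds are neither formed nor broken. The products are imides. In each, N4 bears two acetyl groups, one through C2 with O1 as its carbonyl oxygen and one through C3, and it keeps the group that defines the member.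

For either member a barrier is the height above the reactant at its lowest located minimum; no lower barrier is named where the two lie within 1.0 kcal/mol; every barrier below is an electronic energy in the gas phase; the geometries come from B3LYP-D3(BJ)/def2-SVP for both levels. For the methoxymethyl member the barrier at B3LYP-D3(BJ)/def2-SVP is 16.4 kcal/mol, for the 3,5-difluorophenyl member it is 17.9 kcal/mol: the two lie 1.5 kcal/mol apart, and the methoxymethyl member has the lower barrier. At B3LYP-D3(BJ)/def2-TZVP one finds a barrier of 16.4 kcal/mol for the methoxymethyl member and of 18.2 kcal/mol for the 3,5-difluorophenyl member; the methoxymethyl member's is the lower by 1.8 kcal/mol. The barriers move by 0.0 kcal/mol for the methoxymethyl member and by +0.3 kcal/mol for the 3,5-difluorophenyl member between B3LYP-D3(BJ)/def2-SVP and B3LYP-D3(BJ)/def2-TZVP; the 3,5-difluorophenyl member's barrier less the methoxymethyl member's makes a gap of +1.5 kcal/mol before the change and of +1.8 kcal/mol after, a move of 0.3 kcal/mol. Taking the counted pairs of the class together, 136 pairs of 109 reactions, by size, the median move is 0.5 kcal/mol for a barrier and 0.2 kcal/mol for a gap, and eight gaps of ten move by 0.4 kcal/mol or less; 70 of the pairs have a gap that is called at B3LYP-D3(BJ)/def2-SVP: at B3LYP-D3(BJ)/def2-TZVP the order is kept in 67 of these, turned round in none and too close to call in 3; this pair is one of those counted. Should a further pair of this class come up, the gap at B3LYP-D3(BJ)/def2-TZVP is usually found within 0.4 kcal/mol of the gap at B3LYP-D3(BJ)/def2-SVP; the barriers themselves move at least twice as far: 0.5 kcal/mol in the median against 0.2 kcal/mol; these numbers are on the change of level alone, not on how true either level is. The gap of this pair moves by 0.3 kcal/mol, which lies within the 0.4 kcal/mol that covers eight cases of ten; the methoxymethyl member has the lower barrier at B3LYP-D3(BJ)/def2-SVP and at B3LYP-D3(BJ)/def2-TZVP alike: the order holds.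

How often such an estimate holds was counted on some computed cases of the class; for further cases it may hold less often.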